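The bonds to be made and broken are named by the atom labels in `Cl[C:4]#[N+:7][O-:9].COC(=O)[C:3]#[C:1]C(F)(F)F>>COC(=O)[c:3]1[o:9][n:7][c:4](Cl)[c:1]1C(F)(F)F`. The step drawn here, read from left to right, is a 1,3-dipolar cycloaddition of a nitrile oxide to an alkyne. Two bonds have to be made: C4-C1 and O9-C3. The list of bonds to be broken outright is empty, and every pair of atoms joined at the start stays joined in the product. The molecule on the left is a chain of four atoms. A chlorine sits on C4, C4 is triply bonded to N7, and N7 is singly bonded to O9. N7 carries a formal plus charge and O9 a formal minus charge. C4 and O9 are the two ends of the dipole, and those are the atoms that take up the new bonds. The molecule on the right is an alkyne with a carbon group on each end of its triple bond. C3 bears a methyl ester group, attached through the carbonyl carbon, and C1 bears a trifluoromethyl group. Neither alkyne carbon has a hydrogen. The pairing as drawn puts C4 on the trifluoromethyl end and O9 on the ester end. At the saddle point, C4, N7, O9, C3 and C1 form a ring of five atoms. The product is an isoxazole, with the new bonds C4-C1 and O9-C3 closing a five-membered ring. In it, C3 bears O9 and the ester group, C1 bears C4 and the trifluoromethyl group, and C4 keeps its chlorine. The formal charges on N7 and O9 are gone as drawn. Both barriers are electronic energies in the gas phase, counted from the separated molecules, on geometries from B3LYP-D3(BJ)/def2-SVP. The barrier of this step: 2.7 kcal/mol at B3LYP-D3(BJ)/def2-SVP; 7.1 kcal/mol at ωB97M-V/def2-TZVP; the move, +4.4 kcal/mol. Over 107 steps of the class, computed alike, that change has a median of +4.4 kcal/mol; its middle eight tenths run from +3.4 kcal/mol to +6.1 kcal/mol: this step lies inside that span. The barrier at B3LYP-D3(BJ)/def2-SVP with the class's median added came within 1.7 kcal/mol of the barrier at ωB97M-V/def2-TZVP in eight of ten or more of these steps: allow for as much on a next step of the class. For this step too the sum came within the allowance: 7.1 kcal/mol, 0.0 kcal/mol from its barrier at ωB97M-V/def2-TZVP.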